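Five atoms make up the ring of reacting atoms at the transition state, and you can find them for yourselves in the reaction as drawn: `CC(=O)[N-:7]/[N+:1](C)=[N:3]/C.C[C:9]#[C:2]C(F)(F)F>>CC(=O)[N:7]1[N:1](C)[N:3](C)[C:2](C(F)(F)F)=[C:9]1C`. Where are those five? Three are nitrogens in a chain, N7, N1 and N3, and two are the carbons of the triple bond, C2 and C9. Now read the chain from end to end. N7 carries the acetyl group and a formal negative charge. N1, in the middle, carries a methyl group and a formal positive charge. N3 carries the other methyl group, and N3-N1 is drawn as a double bond. So you have a molecule that is neutral overall, with two formal charges on neighbouring nitrogens.

What about the other partner? It is a short alkyne: C9 carries a methyl group, C2 carries a trifluoromethyl group, and C2-C9 is drawn as a triple bond. Which end of the chain meets which carbon? The product answers that. Read it around the ring: N7 is bonded to N1, N1 to N3, N3 to C2, C2 to C9, and C9 back to N7. That is a five-membered ring, with the acetyl group still on N7 and a methyl group still on each of N1 and N3.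

So N3-C2 forms, which joins a methyl-bearing nitrogen to the carbon with the trifluoromethyl group. N7-C9 forms as well, which joins the acetyl-bearing nitrogen to the carbon with the methyl group. What happens to the bonds in between? N3-N1 drops to a single bond, and C2-C9 drops to a double bond, the one double bond in the ring. You will also see that the product as drawn has no formal charges left.

How high is the barrier to this step? No structure was relaxed in a solvent: each number there rests on single points at the gas-phase geometries and is set against the gas phase; energies are electronic, at B3LYP-D3(BJ)/def2-SVP, the barrier counted from the complex of the two partners; 0.5 kcal/mol or less counts as about the same. For this step the calculation gives a barrier of 14.3 kcal/mol in the gas phase. Acetonitrile raises the barrier by 0.3 kcal/mol in the conductor-like model and raises it by 0.4 kcal/mol in SMD: both count as about the same as in the gas phase. Toluene raises the barrier by 0.2 kcal/mol in the conductor-like model and leaves it unchanged to the tenth of a kcal/mol in SMD: both count as about the same as in the gas phase. Acetonitrile and toluene leave the barrier about where the other does, 0.1 kcal/mol apart, both in the conductor-like model. By charge is meant the IAO charge. The labelled atoms are the nitrogens N7, N1 and N3 and the carbons C2 and C9, and at them N3-C2 and N7-C9 form, N3-N1 drops to a single bond and C2-C9 drops to a double bond. The labelled atoms bear 0.25 e less charge, whatever its sign, at the transition state than at the reactant end of the path. Of every 100 steps computed alike whose labelled atoms bear over 0.10 e less charge, signs aside, at the transition state, acetonitrile in the conductor-like model lowers the barrier in 31, leaves it about the same in 36 and raises it in 33: this step is one of the 36 with about the same barrier; in SMD acetonitrile leaves this step's barrier about the same.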